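Which groups sit on or next to the reacting atoms can be read from the reaction as drawn: `CC(=O)c1ccc([C:9]2=[C:5](C)[CH2:7][N:3]=[N:2][CH2:8]2)cc1>>CC(=O)c1ccc([C:9]([C:5](C)=[CH2:7])=[CH2:8])cc1.[N:3]#[N:2]`. The step drawn here, read from left to right, is a retro-Diels-Alder loss of dinitrogen from a 3,6-dihydropyridazine to a diene. The reactant is a six-membered ring of four carbons and two nitrogens, and it holds one carbon-carbon double bond and one nitrogen-nitrogen double bond. C5 and C9 share the carbon-carbon double bond, and its two ends carry different groups: C5 bears a methyl group, and C9 bears a phenyl ring with an acetyl group in the para position. The methylene carbons stand next to these two atoms, C7 on C5 and C8 on C9. Each methylene carbon is also bonded to one ring nitrogen, C7 to N3 and C8 to N2. N2 and N3 carry no substituent of their own. Two molecules stand on the product side. One is dinitrogen, `[N:3]#[N:2]`, in which a triple bond joins N2 and N3 and neither atom is bonded to anything else. The other is an open-chain diene, `[CH2:7]=[C:5](C)[C:9](=[CH2:8])c1ccc(C(C)=O)cc1`, whose four-carbon chain runs C7, C5, C9, C8, with a methylene carbon at each end. Two bonds break, C7-N3 and C8-N2. No pair of atoms that is unbonded in the reactant is bonded in the products. C7-C5 rises to a double bond, C9-C8 rises to a double bond, and C5-C9 drops to a single bond. Electronic energies in the gas phase are used throughout; each reaction energy is taken between the separate, relaxed molecules of the two sides; one set of geometries, optimised at B3LYP-D3(BJ)/def2-SVP, serves both levels. The reaction energy of this step is -28.7 kcal/mol at B3LYP-D3(BJ)/def2-SVP, -34.6 kcal/mol at ωB97M-V/def2-TZVP: the reaction energy shifts by -5.9 kcal/mol. Within the class, over 345 counted steps, shifts run from -6.5 kcal/mol to -3.4 kcal/mol in eight cases of ten, with a median of -5.0 kcal/mol; this step is among those counted and lies inside that span. Given a further step of the class, its reaction energy at B3LYP-D3(BJ)/def2-SVP less 5.0 kcal/mol stands for the one at ωB97M-V/def2-TZVP, usually to within 1.6 kcal/mol, that span's farthest reach from its median; it is the shift's spread that the margin measures: how near either level comes to the true value is another matter. Applied to this step, the rule turns -28.7 kcal/mol into -33.7 kcal/mol (less 5.0 kcal/mol); the value computed at ωB97M-V/def2-TZVP is -34.6 kcal/mol; 0.9 kcal/mol apart, inside the margin.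

How often such an estimate holds was counted on some computed cases of the class; for further cases it may hold less often.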